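Let us put the ether `[CH2:2]=[CH:4][O:9][CH2:6]/[CH:7]=[CH:1]\C1CC1` on the board and start where the forecaster started. The forecaster pictured six reacting atoms closing into a cyclic, chair-shaped arrangement, with the oxygen expected to end as a carbonyl oxygen on C4.

We can read the changes off the drawing ourselves. C2-C1 forms. O9-C6 breaks. The cyclopropyl group stands on C1, and the double bond between C1 and C7 is drawn cis. The product is the aldehyde `C=C[C@H](CC=O)C1CC1`.

Now the argument about the substituent. The forecaster reasoned that the cis double bond would push the cyclopropyl group into a pseudoaxial place in the chair, and it reasoned that this would cost some energy. The forecaster thought of the cyclopropyl ring as a donor toward a neighbouring carbon that might take on some positive character as the carbon-oxygen bond loosens. The forecaster judged that the two effects would largely cancel, so the barrier was expected to stay close to that of the unsubstituted parent ether, pushed up slightly by the axial placement.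

On the geometry, the forecaster expected a somewhat dissociative saddle point, with the breaking bond stretched beyond a single bond and the forming bond still long. The donor group should, to the forecaster, stretch the forming carbon-carbon distance a little further. The forecaster concluded that breaking and making would both be about midway, so the transition state should lie centrally between the two sides.

We turn to the computed saddle point, where the reacting atoms form a chair-shaped ring of six. For the new carbon-carbon contact, the optimised structure has C2-C1 measuring 2.41 Å at the transition state. On that distance, the forecast of 2.25 Å for C2-C1 is 0.16 Å shorter than the calculated value. For the carbon-oxygen bond we find O9-C6 measuring 1.97 Å. The forecast of 1.95 Å for O9-C6 is 0.02 Å shorter than the calculated value and counts as a hit.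

How far has each bond come? A word on conventions: the charges are IAO charges and the bond orders are of Wiberg's kind, in the IAO basis, at B3LYP-D3(BJ)/def2-SVP. By that count O9-C6 has made 57% of its change in bond order at the transition state, and C2-C1 has made 29% of its change in bond order. The forming bond has thus come less far than the forecaster's guess of about midway. Across the pair, the two forming and breaking bonds have made 43% of their change in bond order on average. As to where the saddle point lies between the two sides, the blind forecast that the transition state would be central holds: the transition state is central.

That leaves the height of the climb. For what comes now, energies are given in free energy (harmonic, 1 M) at PBE0-D3(BJ)/def2-SVP//B3LYP-D3(BJ)/def2-SVP in the gas phase, unless something else is named, and a barrier is counted from the reactant at its lowest located minimum. The calculation gives a barrier in free energy (harmonic, 1 M) above the reactant at its lowest located minimum at PBE0-D3(BJ)/def2-SVP//B3LYP-D3(BJ)/def2-SVP in the gas phase that comes to 31.6 kcal/mol. Against this number, the blind forecast of 29.0 kcal/mol for the barrier in free energy (harmonic, 1 M) above the reactant at its lowest located minimum at PBE0-D3(BJ)/def2-SVP//B3LYP-D3(BJ)/def2-SVP in the gas phase lies 2.6 kcal/mol under the calculated value.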